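A: Read the drawing: `CC/[N:7]=[CH:8]/[C:6]1=[C:2]([CH3:9])CCC1>>CC[NH:7]/[CH:8]=[C:6]1/CCC[C:2]1=[CH2:9]`. On the left, N7 carries an ethyl group and a double bond to C8. C8 carries one hydrogen and joins the ring at C6. C6 is double-bonded to C2, and C2 bears the methyl carbon C9, which holds H9. The ring has five carbons.

B: Which bonds must change?

A: H9-N7 forms and H9-C9 breaks. C9-C2 rises to a double bond and C6-C8 rises to a double bond. C2-C6 drops to a single bond and C8-N7 drops to a single bond.

B: Name the step.

A: The step drawn here, read from left to right, is a [1,5] sigmatropic shift of hydrogen from a methyl group, cis to the imine carbon and facing the lone pair of nitrogen, to the nitrogen of a 1-azadiene, giving a dienamine.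

B: How high is its barrier? And how many different numbers can carry that one word for one saddle point?

A: We need a convention before any number. The level is ωB97M-V/def2-TZVP//B3LYP-D3(BJ)/def2-SVP in the gas phase, the energies are given in electronic energy and a barrier is counted from the reactant at its lowest located minimum, unless something else is named. The calculation finds a barrier of 33.9 kcal/mol in electronic energy above the reactant at its lowest located minimum at ωB97M-V/def2-TZVP//B3LYP-D3(BJ)/def2-SVP in the gas phase.

B: Which kind of energy comes next?

A: That brings a barrier of 31.2 kcal/mol in electronic energy with zero-point energy above the reactant at its lowest located minimum at ωB97M-V/def2-TZVP//B3LYP-D3(BJ)/def2-SVP in the gas phase. As a shift, at B3LYP-D3(BJ)/def2-SVP in the gas phase, electronic energy with zero-point energy in place of electronic energy lowers the barrier, counted from the reactant at its lowest located minimum, by 2.7 kcal/mol.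

B: What exactly is the enthalpy of activation?

A: It is the heat taken up at constant pressure when a mole of the reactant goes over to the saddle point.

B: And its value here?

A: Enthalpy brings a barrier of 30.5 kcal/mol in enthalpy above the reactant at its lowest located minimum at ωB97M-V/def2-TZVP//B3LYP-D3(BJ)/def2-SVP in the gas phase. As a shift, at B3LYP-D3(BJ)/def2-SVP in the gas phase, enthalpy in place of electronic energy lowers the barrier, counted from the reactant at its lowest located minimum, by 3.4 kcal/mol.

B: Free energy next?

A: Here stands a barrier of 31.9 kcal/mol in free energy (harmonic, 1 atm) above the reactant at its lowest located minimum at ωB97M-V/def2-TZVP//B3LYP-D3(BJ)/def2-SVP in the gas phase. As a shift, at B3LYP-D3(BJ)/def2-SVP in the gas phase, free energy (harmonic, 1 atm) in place of electronic energy lowers the barrier, counted from the reactant at its lowest located minimum, by 2.0 kcal/mol.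

B: What about the treatment of the low modes?

A: Their treatment brings a barrier of 32.0 kcal/mol in free energy (low modes after Grimme, 1 atm) above the reactant at its lowest located minimum at ωB97M-V/def2-TZVP//B3LYP-D3(BJ)/def2-SVP in the gas phase.

B: And the standard state?

A: The harmonic treatment then comes to a barrier of 31.9 kcal/mol in free energy (harmonic, 1 M) above the reactant at its lowest located minimum at ωB97M-V/def2-TZVP//B3LYP-D3(BJ)/def2-SVP in the gas phase. The other treatment comes to a barrier of 32.0 kcal/mol in free energy (low modes after Grimme, 1 M) above the reactant at its lowest located minimum at ωB97M-V/def2-TZVP//B3LYP-D3(BJ)/def2-SVP in the gas phase.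

B: Keep the geometries and vary the functional and basis set. What then?

A: Side by side, the barrier in electronic energy above the reactant at its lowest located minimum in the gas phase, always with the saddle point and the minima on both sides as optimised at B3LYP-D3(BJ)/def2-SVP, comes to 29.4 kcal/mol at B3LYP-D3(BJ)/def2-SVP, 34.5 kcal/mol at B3LYP/6-31G(d), 33.1 kcal/mol at M06-2X/6-311+G(d,p), 32.9 kcal/mol at ωB97X-D/6-311+G(d,p) and 33.9 kcal/mol at ωB97M-V/def2-TZVP.

B: How do these stand against the level of the geometries?

A: With B3LYP-D3(BJ)/def2-SVP as the reference, B3LYP/6-31G(d)//B3LYP-D3(BJ)/def2-SVP gives a barrier, counted from the reactant at its lowest located minimum, that is 5.1 kcal/mol higher, in electronic energy in the gas phase. Next, with B3LYP-D3(BJ)/def2-SVP as the reference, M06-2X/6-311+G(d,p)//B3LYP-D3(BJ)/def2-SVP gives a barrier, counted from the reactant at its lowest located minimum, that is 3.7 kcal/mol higher, in electronic energy in the gas phase. Then, with B3LYP-D3(BJ)/def2-SVP as the reference, ωB97X-D/6-311+G(d,p)//B3LYP-D3(BJ)/def2-SVP gives a barrier, counted from the reactant at its lowest located minimum, that is 3.5 kcal/mol higher, in electronic energy in the gas phase.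

B: And a solvent model?

A: For the polar solvent, at B3LYP-D3(BJ)/def2-SVP, in electronic energy, a conductor-like polarizable continuum model of acetonitrile in place of the gas phase raises the barrier, counted from the reactant at its lowest located minimum, by 1.1 kcal/mol. For the other solvent, at B3LYP-D3(BJ)/def2-SVP, in electronic energy, a conductor-like polarizable continuum model of toluene in place of the gas phase moves the barrier, counted from the reactant at its lowest located minimum, by 0.6 kcal/mol: the two values count as about the same. With the second model, at B3LYP-D3(BJ)/def2-SVP, in electronic energy, the SMD (solvation model based on density) continuum model of toluene in place of the gas phase moves the barrier, counted from the reactant at its lowest located minimum, by 0.3 kcal/mol: the two values count as about the same.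

B: Where does the step lead?

A: The step has a reaction energy that comes to 5.5 kcal/mol in electronic energy between the minima at the two ends of the path at ωB97M-V/def2-TZVP//B3LYP-D3(BJ)/def2-SVP in the gas phase. The path also shows a reaction energy that comes to 4.7 kcal/mol in electronic energy between the minima at the two ends of the path at B3LYP-D3(BJ)/def2-SVP in the gas phase.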